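In `CC(=O)[CH:7]=[N+:5]=[N-:9].Fc1ccccc1C[C:3]#[CH:4]>>CC(=O)[C@H:7]1[N:5]=[N:9][CH:4]=[C:3]1Cc1ccccc1F`, two bonds have to form, C7-C3 and N9-C4, and none has to break. C7-N5 drops to a single bond in the same step, and the triple bond C3-C4 becomes a double bond.

The step drawn here, read from left to right, is a 1,3-dipolar cycloaddition of a diazo compound to an alkyne. Here partner A is `CC(=O)[CH:7]=[N+:5]=[N-:9]`, which bears N5, C7 and N9, and partner B is `[CH:4]#[C:3]Cc1ccccc1F`, which bears C3 and C4.

The three-atom chain of C7, N5 and N9 ends in C7 on one side and N9 on the other. C7 bears a hydrogen and the acetyl group. As drawn, N5 carries a formal positive charge and N9 a formal negative charge, and the product shows neither charge. In the alkyne, C4 bears a hydrogen, while C3 bears the methylene group that links it to the benzene ring with its fluorine. The drawn product joins C7 to the substituted alkyne carbon and N9 to the carbon with the hydrogen. C7, N5, N9, C4 and C3 then make up a five-membered ring, and the methylene group and the fluorinated ring stay outside it.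

What do the two new contacts look like at the transition state? The reacting atoms form a ring of five atoms there, and the carbonyl group on C7 is s-trans, with its oxygen on the side of its bond to C7 away from the double bond C7-N5. The optimised saddle point has lengths of 2.29 Å for C7-C3 and 2.17 Å for N9-C4 at the transition state. The product end of the path has C7-C3 measuring 1.50 Å at the product end of the path and N9-C4 measuring 1.42 Å.

To compare the bonds, note that by bond order is meant the Wiberg bond order in the IAO basis, by charge the IAO charge, at B3LYP-D3(BJ)/def2-SVP. Does one new bond run ahead of the other, and how far has each come? The bond order of C7-C3 at the transition state, 0.28, and that of N9-C4, 0.32, are about the same, and on average the two forming bonds stand at 28% of their change in bond order at the transition state. In the calculation, N9-C4 and C7-C3 are about equally far along at the transition state, and along the path C7-C3 and N9-C4 change together. Among the multiple bonds of the two partners, the same structure has a C7-N5 bond order of 1.25 at the transition state, a C3-C4 bond order of 2.52 and an N5-N9 bond order of 2.27. Where does this point lie between the two ends of the step? The transition state is early, and the path has a single stage.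

Energies come in at this stage: unless the sentence names something else, read every energy as electronic energy at ωB97M-V/def2-TZVP on geometries from B3LYP-D3(BJ)/def2-SVP in the gas phase and every barrier as measured from the complex of the two partners. Which pairing of the frontier orbitals of the two partners lies closer? The gap from the HOMO of partner B to the LUMO of partner A at B3LYP-D3(BJ)/def2-SVP, 4.7 eV, is smaller than the gap from the HOMO of partner A to the LUMO of partner B at B3LYP-D3(BJ)/def2-SVP, 6.3 eV.

How high is the step? The climb to the saddle point comes out as a barrier of 24.5 kcal/mol in electronic energy above the complex of the two partners at ωB97M-V/def2-TZVP//B3LYP-D3(BJ)/def2-SVP in the gas phase. Where does the step end? The calculation closes it with a reaction energy that comes to -44.1 kcal/mol in electronic energy between the minima at the two ends of the path at ωB97M-V/def2-TZVP//B3LYP-D3(BJ)/def2-SVP in the gas phase.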